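The bonds to make and break in `Clc1cccc([C:2]#[N+:6][N-:9][C:7]2=[C:5]([CH3:8])CCC2)c1>>Clc1cccc(/[CH:2]=[N:6]/[N:9]=[C:7]2/CCC[C:5]2=[CH2:8])c1` are H8-C2, which forms, and H8-C8, which breaks. As drawn, from left to right, this step is a [1,6] shift of hydrogen from a methyl group, cis to the dipole on the far carbon of the vinyl group, to the nitrile carbon of an N-vinyl nitrile imine, giving an azine. This shift is one of two rival steps of this nitrile imine, and this calculation does not show it to beat the other, ring closure to a 4H-pyrazole. In the reactant, C2 carries a phenyl ring with a chlorine meta to it and is triply bonded to N6, which bears the formal positive charge. N6 is singly bonded to N9, which bears the formal negative charge. N9 is attached to C7, a member of a five-membered carbon ring. C7 is doubly bonded to its ring neighbour C5, and the other three ring atoms are methylene groups. C5 also bears the methyl carbon C8, which holds H8 and two other hydrogens. C8 and C2 are the two ends of a chain of six atoms, running through C5, C7, N9 and N6. H8 leaves C8 and passes to C2, the far end of that chain. The product carries no formal charges. C2 bears the former H8 beside the aryl ring, and N6-C2, triple in the reactant, is a double bond. C7-N9 rises to a double bond, and C5-C7 drops to a single bond. C8-C5 rises to a double bond, which makes C8 a methylene end outside the ring, attached to C5. The geometries come from B3LYP-D3(BJ)/def2-SVP; the barriers, electronic energies in the gas phase, count from the reactant at its lowest located minimum. This step's barrier reads 29.4 kcal/mol at M06-2X/def2-TZVP and 25.7 kcal/mol at ωB97M-V/def2-TZVP, a move by -3.7 kcal/mol. The median move among 99 steps of its class computed alike is -1.9 kcal/mol; between -3.8 kcal/mol and -1.4 kcal/mol fall eight of ten moves: this step lies inside that span. For a next step of this class computed alike, add the class's median to its barrier at M06-2X/def2-TZVP and allow 1.9 kcal/mol either way for the barrier at ωB97M-V/def2-TZVP: among the steps counted the allowance covered eight of ten or more. Left as they are, this step's two barriers are 3.7 kcal/mol apart; counting the median in, the sum is 27.5 kcal/mol, the distance 1.8 kcal/mol: within the allowance. This step is itself among the 99 steps counted.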